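The bonds to make and to break, label by label, stand in this drawing: `C1C[C:2](=[CH2:1])[C:9]1=[CH2:6].[CH2:3]=[CH2:8]>>C1C[C:2]2=[C:9]1[CH2:6][CH2:3][CH2:8][CH2:1]2`. As drawn, from left to right, this step is a Diels-Alder reaction. On the left sits a four-membered carbon ring whose neighbouring ring atoms C2 and C9 each carry an exocyclic methylene end, C1 on C2 and C6 on C9. The diene is C1, C2, C9 and C6, with its double bonds at C2-C1 and C6-C9. Beside it stands ethene, with C3 and C8 joined by a double bond. Two bonds form, C6-C3 and C1-C8. C3-C8 drops to a single bond, C2-C1 drops to a single bond, and C6-C9 drops to a single bond. C9-C2 rises to a double bond. On the right is one bicyclic hydrocarbon, whose six-membered ring of C2, C9, C6, C3, C8 and C1 shares that double bond with the four-membered ring. C1, C6, C3 and C8 each bear two hydrogens; C2 and C9 bear none. By reaction energy is meant the difference between the separate, relaxed molecules of the two sides; one set of geometries, optimised at B3LYP-D3(BJ)/def2-SVP, serves both levels; all energies are electronic energies in the gas phase. At B3LYP-D3(BJ)/def2-SVP this step's reaction energy is -45.7 kcal/mol; at B3LYP-D3(BJ)/def2-TZVP it is -38.0 kcal/mol: the reaction energy shifts by +7.7 kcal/mol. In this class, with 4,069 steps counted, the same change of level shifts the reaction energy by +7.6 kcal/mol in the median, by +5.0 kcal/mol to +8.9 kcal/mol in eight of ten; this step is among those counted and lies inside that span. On a further step of the class, the estimate of the reaction energy at B3LYP-D3(BJ)/def2-TZVP is the value at B3LYP-D3(BJ)/def2-SVP plus 7.6 kcal/mol, give or take 2.6 kcal/mol, that span's farthest reach from its median; the margin tells how well the one level can stand in for the other in this class, not how accurate either is. Applied to this step, the rule turns -45.7 kcal/mol into -38.1 kcal/mol (plus 7.6 kcal/mol); at B3LYP-D3(BJ)/def2-TZVP the calculation gives -38.0 kcal/mol, 0.1 kcal/mol away, inside the margin.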